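Question: for the ring closure `C/[N:9]=[C:2](\N)[CH:6]=[C:7](C)C>>C[N:9]1[C:7](C)(C)[CH:6]=[C:2]1N`, how high is the barrier, and how does that number move when the method changes while the geometries stay as they are?

Begin with the groups around the reacting atoms in `C/[N:9]=[C:2](\N)[CH:6]=[C:7](C)C`. N9 carries one methyl group and is joined to C2 by a double bond. C2 also carries an amino group and is bonded to C6, which holds one hydrogen. C6 is joined by a double bond to C7, and C7 carries two methyl groups. The four labelled atoms thus make a chain that runs N9, C2, C6, C7, with a double bond at each end and a single bond in the middle.

Now compare this with `C[N:9]1[C:7](C)(C)[CH:6]=[C:2]1N`. The two chain ends are joined: C7-N9 forms. C7-C6 drops to a single bond, C2-C6 rises to a double bond, and C2-N9 drops to a single bond. The amino group stays on C2, both methyl groups stay on C7, and the methyl group stays on N9. At the saddle point the reacting atoms form a ring of four atoms.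

The saddle point and the minima on both sides of it were optimised at B3LYP-D3(BJ)/def2-SVP, and every other method is applied as a single point on those geometries. Two things are open. What does the climb cost at the method of the geometries? What do the two other functionals with their other basis set give for the same climb?

A convention comes before any energy: what follows is electronic energy at B3LYP-D3(BJ)/def2-SVP in the gas phase wherever nothing else is named, with each barrier counted from the minimum at the reactant end of the path. For the closure the calculation gives a 46.0 kcal/mol barrier in electronic energy above the minimum at the reactant end of the path at B3LYP-D3(BJ)/def2-SVP in the gas phase. The energy change across the step comes out as a reaction energy of 21.6 kcal/mol in electronic energy between the minima at the two ends of the path at B3LYP-D3(BJ)/def2-SVP in the gas phase.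

Take the other two functionals one by one. With the one named next, the calculation gives a 47.7 kcal/mol barrier in electronic energy above the minimum at the reactant end of the path at M06-2X/def2-TZVP//B3LYP-D3(BJ)/def2-SVP in the gas phase. Against the starting value, going from B3LYP-D3(BJ)/def2-SVP to M06-2X/def2-TZVP//B3LYP-D3(BJ)/def2-SVP, in electronic energy in the gas phase, raises the barrier, counted from the minimum at the reactant end of the path, by 1.6 kcal/mol. For the energy change across the step it gives a reaction energy of 19.5 kcal/mol in electronic energy between the minima at the two ends of the path at M06-2X/def2-TZVP//B3LYP-D3(BJ)/def2-SVP in the gas phase.

With the remaining functional, the calculation gives a 45.8 kcal/mol barrier in electronic energy above the minimum at the reactant end of the path at ωB97M-V/def2-TZVP//B3LYP-D3(BJ)/def2-SVP in the gas phase. The energy change across the step is then a reaction energy of 18.8 kcal/mol in electronic energy between the minima at the two ends of the path at ωB97M-V/def2-TZVP//B3LYP-D3(BJ)/def2-SVP in the gas phase. As for the barrier against the starting value, going from B3LYP-D3(BJ)/def2-SVP to ωB97M-V/def2-TZVP//B3LYP-D3(BJ)/def2-SVP, in electronic energy in the gas phase, moves the barrier, counted from the minimum at the reactant end of the path, by 0.2 kcal/mol, which counts as about the same.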